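`CC[C:6]#[CH:1].Cl[B:7](Cl)[Cl:4]`

You have two bonds to make, C6-B7 and C1-Cl4, and one to break, B7-Cl4, in this reaction: `CC[C:6]#[CH:1].Cl[B:7](Cl)[Cl:4]>>CC/[C:6](=[CH:1]/[Cl:4])[B:7](Cl)Cl`. The step drawn here, read from left to right, is a haloboration of an alkyne, boron and the halogen adding to one side over four centres. What are the two molecules? The alkyne `[CH:1]#[C:6]CC` has its triple bond at the end of the chain: C1 carries a hydrogen, and C6 carries the ethyl group. The partner `Cl[B:7](Cl)[Cl:4]` is boron trichloride, with three chlorine atoms on B7, and Cl4 is the one that moves over to C1. What happens to the link between the two alkyne carbons? C6 and C1 share a triple bond in the alkyne and a double bond in the product `CC/[C:6](=[CH:1]/[Cl:4])[B:7](Cl)Cl`. What is new there? C6 now bears B7 with its two remaining chlorine atoms, C1 bears Cl4, and you can read from the drawing that Cl4 and B7 stand on the same side of the double bond. The geometries come from B3LYP-D3(BJ)/def2-SVP; the barriers, electronic energies in the gas phase, count from the separated molecules. Between B3LYP/def2-SVP and B3LYP-D3(BJ)/def2-SVP this step's barrier moves by -7.5 kcal/mol: from 21.0 kcal/mol to 13.5 kcal/mol. That move has a median of -8.0 kcal/mol in its class (53 steps computed alike) and runs from -10.4 kcal/mol to -6.1 kcal/mol in eight of ten: this step lies inside that span. With the median of the class added, the barrier at B3LYP/def2-SVP met the one at B3LYP-D3(BJ)/def2-SVP within 2.4 kcal/mol in eight of ten or more of the counted steps; the same sum and allowance serve for a next step computed alike. Left as it stands, this step's 21.0 kcal/mol at B3LYP/def2-SVP lies 7.5 kcal/mol from its barrier at B3LYP-D3(BJ)/def2-SVP; adding the median gives 13.0 kcal/mol and leaves 0.5 kcal/mol: within the allowance. This step is one of the 53 steps counted.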